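Read as drawn, the cyclopentyl member is `C[CH:2](C)[S:8][S@:6](=[O:5])C1CCCC1` and the 2-chlorophenyl member is `C[CH:2](C)[S:8][S@:6](=[O:5])c1ccccc1Cl`. In both, an isopropyl group sits on S8, and C2, the central carbon of that group, carries H2. S8 is joined to S6, and S6 bears O5 through a double bond. The two molecules differ only in the third group on S6: a cyclopentyl ring in one, a phenyl ring with a chlorine beside the point of attachment in the other.

The step is drawn as `C[CH:2](C)[S:8][S@@:6](C1CCCC1)=[O:5]>>C[C:2](C)=[S:8].C1CCC([S:6][OH:5])C1`. H2 leaves C2 for O5 and S8-S6 breaks, while in the drawn products C2-S8 rises to a double bond and S6-O5 drops to a single bond. At the transition state the reacting atoms form a ring of five atoms. The group that varies therefore stands directly on a reacting atom, one that loses a bond.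

The forecaster reasoned that a cyclopentyl group on S6 would give the sulfenic acid fragment no special stabilization. It reasoned that the 2-chlorophenyl ring would delocalize charge developing on S6 through its pi system. It expected the ortho chlorine to make S6 a better leaving group and to stabilize the sulfenic acid. The forecaster judged that a small loss of basicity at O5 would count for less than this leaving-group quality. The forecaster expected the 2-chlorophenyl member to have the lower barrier, and it guessed a size for the gap.

Unless something else is named, an energy here is an electronic energy at ωB97M-V/def2-TZVP on geometries from B3LYP-D3(BJ)/def2-SVP in the gas phase and a barrier is counted from the reactant at its lowest located minimum. Concerning the direction of the change, the blind forecast that the 2-chlorophenyl member would have the lower barrier holds: the barrier in electronic energy above the reactant at its lowest located minimum at ωB97M-V/def2-TZVP//B3LYP-D3(BJ)/def2-SVP in the gas phase for the cyclopentyl member, 30.0 kcal/mol, is higher than that for the 2-chlorophenyl member, 28.3 kcal/mol. The blind forecast of 2.5 kcal/mol for the gap by which the 2-chlorophenyl member would lie below the other, both barriers taken in electronic energy above the reactant at its lowest located minimum at ωB97M-V/def2-TZVP//B3LYP-D3(BJ)/def2-SVP in the gas phase, came out 0.8 kcal/mol too large, which counts as a hit. Between the two members, the barrier in electronic energy above the reactant at its lowest located minimum at ωB97M-V/def2-TZVP//B3LYP-D3(BJ)/def2-SVP in the gas phase of the cyclopentyl member lies 1.7 kcal/mol above that of the 2-chlorophenyl member.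

What do the two transition states look like? Progress along a bond is judged here by its bond order, and by bond order is meant the Wiberg bond order in the IAO basis, at B3LYP-D3(BJ)/def2-SVP. The changed group stands on S6. The bond to look at is S8-S6, then H2-O5 and H2-C2. Bond by bond, the two members are about the same in the mean share of their change in bond order that the three forming and breaking bonds have made, the share of its change in bond order that H2-O5 has made, the share of its change in bond order that H2-C2 has made, the share of its change in bond order that S8-S6 has made and the synchronicity, all at the transition state. At the transition state of the 2-chlorophenyl member, H2-O5, H2-C2 and S8-S6 are about equally far along. At the transition state of the cyclopentyl member, H2-O5 and H2-C2 are about equally far along. As for the position along the path, the transition state is central in both members.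

The far end of the step remains. Both members give the same thioketone, `CC(C)=S`, and their sulfenic acids carry the varied group on S6, as in `OSC1CCCC1`. The reaction energy in electronic energy between the separate, relaxed molecules of the two sides at ωB97M-V/def2-TZVP//B3LYP-D3(BJ)/def2-SVP in the gas phase for the cyclopentyl member, 18.0 kcal/mol, is higher than that for the 2-chlorophenyl member, 14.9 kcal/mol. Taken with the method that supplied the geometries, the barrier in electronic energy above the reactant at its lowest located minimum at B3LYP-D3(BJ)/def2-SVP in the gas phase for the cyclopentyl member, 18.7 kcal/mol, is higher than that for the 2-chlorophenyl member, 16.4 kcal/mol.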